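Question: for the rearrangement `CC[C:6](=[O:9])[CH:2](O)[O:4]C>>CC[C:6]1([O:4]C)[O:9][CH:2]1O`, how far does the computed barrier differ between the levels applied to it?

Answer. Two bonds have to be made and one broken. C6-O4 forms, C2-O9 forms, and C2-O4 breaks. In the reactant `CC[C:6](=[O:9])[CH:2](O)[O:4]C`, C6 is the carbonyl carbon, bonded to an ethyl group, to O9 and to C2. C2 bears a hydroxyl group and the methoxy oxygen O4. In the product `CC[C:6]1([O:4]C)[O:9][CH:2]1O`, the methoxy group stands on C6, and O9 bridges C6 and C2, so a ring of three atoms has closed. The bond C6-O9 drops to a single bond. The methoxy group thus moves from one carbon to its neighbour while the carbonyl oxygen takes the place it leaves on C2. At the saddle point the reacting atoms C6, O9, C2 and O4 form a ring of four atoms.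

The saddle point and the minima on both sides were optimised at B3LYP-D3(BJ)/def2-SVP in the gas phase; each further level is a single point on those geometries. As a convention for what comes next, energies are given in electronic energy at B3LYP-D3(BJ)/def2-SVP in the gas phase, unless something else is named, and a barrier is counted from the minimum at the reactant end of the path.

What does each of the two further levels do to the barrier of this step? Taking them one by one, going from B3LYP-D3(BJ)/def2-SVP to M06-2X/def2-TZVP//B3LYP-D3(BJ)/def2-SVP, in electronic energy in the gas phase, raises the barrier, counted from the minimum at the reactant end of the path, by 5.7 kcal/mol. For the next level, going from B3LYP-D3(BJ)/def2-SVP to ωB97M-V/def2-TZVP//B3LYP-D3(BJ)/def2-SVP, in electronic energy in the gas phase, raises the barrier, counted from the minimum at the reactant end of the path, by 2.1 kcal/mol.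

How high, then, is the barrier itself at each level? For this methoxy shift, the barrier in electronic energy above the minimum at the reactant end of the path in the gas phase, always with the saddle point and the minima on both sides as optimised at B3LYP-D3(BJ)/def2-SVP, comes to 64.0 kcal/mol at B3LYP-D3(BJ)/def2-SVP, 69.7 kcal/mol at M06-2X/def2-TZVP and 66.0 kcal/mol at ωB97M-V/def2-TZVP.

What does the product cost relative to the reactant? At the geometry's own level the calculation finds a reaction energy of 20.4 kcal/mol in electronic energy between the minima at the two ends of the path at B3LYP-D3(BJ)/def2-SVP in the gas phase. The first single point yields a reaction energy of 16.5 kcal/mol in electronic energy between the minima at the two ends of the path at M06-2X/def2-TZVP//B3LYP-D3(BJ)/def2-SVP in the gas phase. The remaining one comes out as a reaction energy of 17.9 kcal/mol in electronic energy between the minima at the two ends of the path at ωB97M-V/def2-TZVP//B3LYP-D3(BJ)/def2-SVP in the gas phase.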